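Question: what does the step `CC(=O)[C:7]#[N+:3][S-:2].CCC[C:6]#[N:9]>>CCC[c:6]1[s:2][n:3][c:7](C(C)=O)[n:9]1` do to its atoms and bonds, and how does this step stand within its class?

In the left-hand reactant, `CC(=O)[C:7]#[N+:3][S-:2]`, an acetyl group sits on C7, which is joined by a triple bond to N3; N3 bears a formal positive charge and carries the terminal sulfur S2, which bears a formal negative charge. In the other reactant, `CCC[C:6]#[N:9]`, a propyl chain sits on C6, which is joined by a triple bond to the terminal nitrogen N9. The step drawn here, read from left to right, is a 1,3-dipolar cycloaddition of a nitrile sulfide to a nitrile.

The labels pair the atoms: the terminal sulfur S2 meets C6, the carbon with the propyl chain, and the terminal nitrogen N9 meets C7, the carbon with the acetyl group. Two bonds form, C7-N9 and S2-C6. The triple bonds C7-N3 and N9-C6 are absent on the product side, where each is a ring bond, drawn double in one Kekulé form. The product, `CCC[c:6]1[n:9][c:7](C(C)=O)[n:3][s:2]1`, is a neutral thiadiazole, a five-membered ring of one sulfur, two nitrogens and two carbons. Its ring runs S2, N3, C7, N9, C6 and back to S2. The formal charges on N3 and S2 are absent from it, and S2 and N9, terminal atoms on the left, each have two ring neighbours in the product.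

Both levels are run on one set of geometries, from B3LYP-D3(BJ)/def2-SVP; a reaction energy is the difference between the separate, relaxed molecules of the two sides; the energies are electronic, in the gas phase. This step's reaction energy is -44.9 kcal/mol at B3LYP/def2-SVP and -51.9 kcal/mol at B3LYP-D3(BJ)/def2-SVP; that is a shift of -7.0 kcal/mol. In this class, with 61 steps counted, the same change of level shifts the reaction energy by -7.0 kcal/mol in the median, by -7.8 kcal/mol to -5.9 kcal/mol in eight of ten; this step, one of those counted, lies inside that span. On a further step of the class, the reaction energy at B3LYP-D3(BJ)/def2-SVP is estimated as the one at B3LYP/def2-SVP less 7.0 kcal/mol; the margin is 1.1 kcal/mol, as far as that span reaches from the median; the margin tells how well the one level can stand in for the other in this class, not how accurate either is. Worked on this step, -44.9 kcal/mol less 7.0 kcal/mol makes -51.9 kcal/mol: the value at B3LYP-D3(BJ)/def2-SVP, to the tenth.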